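Look at the reaction as drawn: `c1cc(c(c(c1)Cl)Cl)S(=O)(Nc1c(nc(Cl)cn1)OC[C:5]#[CH:4])=O.[N:7](C1CCCCC1)=[N+:3]=[N-:6]>>n1c(cnc(NS(=O)(c2cccc(c2Cl)Cl)=O)c1OC[c:5]1[n:7]([n:3][n:6][cH:4]1)C1CCCCC1)Cl`. Take the substrate. C4 carries a single hydrogen, and C5 carries a methylene group. That methylene group is tied through an oxygen to a chlorinated pyrazine ring, which also bears the sulfonamide nitrogen. Now take the cyclohexyl azide. N7 carries the cyclohexyl group, N3 is the central nitrogen with the formal positive charge, and N6 is the terminal nitrogen with the formal negative charge.

This is a cycloaddition of an azide to a terminal alkyne that gives the 1,5-triazole.

Which bonds have to form? In the product C4 is bonded to N6 and C5 to N7, so C4-N6 and C5-N7 are the two new bonds. The new ring has five members. Which groups end up as neighbours? The methylene group stands on C5 and the cyclohexyl group on N7, and these two atoms are bonded in the product. Inside the partners, C4-C5 is drawn as a triple bond, while N7-N3 and N3-N6 are drawn as double bonds.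

You now have three open questions. How far have the two new bonds formed at the saddle point? Does one of them stand out from the other? And what is the barrier? A neural network potential named OrbMol v2 produced both geometries and energies. The potential approximates ωB97M-V with def2-TZVPD. A small network taught on like steps at the potential's target DFT level corrected geometries and energies alike.

Take the lengths. C4-N6 in the transition structure, 2.13 Å, and C5-N7, 2.12 Å, are about the same. For comparison, the ring of the product has C4-N6 measuring 1.35 Å in the path's last minimum and C5-N7 at 1.35 Å at the product end.

What do the bond orders say? Here, the charges and the Wiberg bond orders were computed with GFN2-xTB. The two new bonds show a C4-N6 bond order of 0.28 in the transition structure and a C5-N7 bond order of 0.25. The alkyne unit shows a C4-C5 bond order of 2.58. The azide chain shows an N7-N3 bond order of 1.51 and an N3-N6 bond order of 2.02.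

Now you can turn to the energies. For these, the zero is the two partners' complex, with gas-phase electronic energy. How high is the climb? The computation finds a barrier that comes to 24.0 kcal/mol. And where does the step end? The step comes with a -71.2 kcal/mol reaction energy from one end of the path to the other. The start is one located arrangement of the partners, in one conformer, which need not be the lowest.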